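Look first at what is drawn. In `C[CH:4]=[N+:3]=[N-:5]` a methyl group sits on C4, the carbon end of the diazo unit, N5 is the terminal nitrogen, and N3 stands between them. In `C[C:8](C)=[CH:1]C1CCC1` two methyl groups sit on C8, a cyclobutyl ring sits on C1, and C1 and C8 share the double bond.

What can these two partners do? One answer, drawn for path 3, is `C[CH:4]=[N+:3]=[N-:5].C[C:8](C)=[CH:1]C1CCC1>>C[C@H:4]1[N:3]=[N:5][C:8](C)(C)[C@H:1]1C1CCC1`. Here C4-C1 forms and N5-C8 forms, closing a ring of five atoms: C4, N3, N5, C8 and C1. C4-N3 drops to a single bond, and C1-C8 drops to a single bond. Path 3 gives `C[C@H:4]1[N:3]=[N:5][C:8](C)(C)[C@H:1]1C1CCC1` and path 4 gives `C[C@@H:4]1[N:3]=[N:5][C:8](C)(C)[C@H:1]1C1CCC1`, with the same two new bonds and a different configuration at C4. The other pairing forms C4-C8 and N5-C1. Path 2 gives `C[C@@H:4]1[N:3]=[N:5][C@H:1](C2CCC2)[C:8]1(C)C` and path 1 gives `C[C@H:4]1[N:3]=[N:5][C@H:1](C2CCC2)[C:8]1(C)C`, and again the configuration at C4 is the difference. You have two choices, then: which end goes where, and which configuration C4 takes.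

What should you look for from the structures alone? The forecaster reasoned that the diazo carbon would be the nucleophilic end. It reasoned that C4 should therefore go to C1, the less substituted carbon of the double bond. It expected N5 to go to C8, which could best support a partial positive charge. Paths 3 and 4 would be the ones with that pairing. Paths 1 and 2 would join C4 to the fully substituted C8 and would send nitrogen to the wrong carbon electronically. The forecaster judged that this choice would be the large effect and that paths 1 and 2 would lie above paths 3 and 4. Within each pair it expected a smaller effect from the methyl on C4 and the cyclobutyl on C1. Path 3 would put them on the same face with an eclipsing cost, whereas path 4 would put them on opposite faces. Path 1 would have them trans and path 2 cis, and the forecaster expected the trans arrangement to be marginally easier.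

On to the barriers: unless the sentence names something else, read every energy as electronic energy at ωB97M-V/def2-TZVP on geometries from B3LYP-D3(BJ)/def2-SVP in the gas phase and every barrier as measured from the separated molecules. The blind forecast that the barriers would rise in the order path 4, path 3, path 1 and path 2 holds as far as the calculation tells them apart: in rising order of the barrier in electronic energy above the separated molecules at ωB97M-V/def2-TZVP//B3LYP-D3(BJ)/def2-SVP in the gas phase: path 4, 15.3 kcal/mol; path 3, 16.9 kcal/mol, and path 1, 17.8 kcal/mol, and path 2, 17.8 kcal/mol, about the same.

Now the transition states, each with a ring of five reacting atoms. By bond order is meant the Wiberg bond order in the IAO basis, at B3LYP-D3(BJ)/def2-SVP. The transition state is early in all four paths. What do the geometries look like? Here you see lengths of 2.32 Å for C4-C1 and 2.25 Å for N5-C8 at the transition state of path 3, with a synchronicity of 0.94 at the transition state of path 3. The two forming bonds have made 32% of their change in bond order on average at the transition state of path 3, and C4-C1 and N5-C8 are about equally far along at the transition state of path 3.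

Switch the pairing of the ends, and the saddle point carries lengths of 2.29 Å for C4-C8 and 2.26 Å for N5-C1 at the transition state of path 2, with a synchronicity of 0.94 at the transition state of path 2. The two forming bonds have made 33% of their change in bond order on average at the transition state of path 2, and C4-C8 and N5-C1 are about equally far along at the transition state of path 2.

The other configuration at C4 brings lengths of 2.29 Å for C4-C8 and 2.27 Å for N5-C1 at the transition state of path 1, with a synchronicity of 0.95 at the transition state of path 1. The two forming bonds have made 33% of their change in bond order on average at the transition state of path 1, and at the transition state of path 1, C4-C8 and N5-C1 are about equally far along.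

That leaves one saddle point, with lengths of 2.27 Å for C4-C1 and 2.30 Å for N5-C8 at the transition state of path 4 and a synchronicity of 0.92 at the transition state of path 4. The two forming bonds have made 31% of their change in bond order on average at the transition state of path 4.

Now set the barriers across the two pairings: the barrier in electronic energy above the separated molecules at ωB97M-V/def2-TZVP//B3LYP-D3(BJ)/def2-SVP in the gas phase of path 1 lies 2.5 kcal/mol above that of path 4. Inside the pairing that joins C4 to C1, the barrier in electronic energy above the separated molecules at ωB97M-V/def2-TZVP//B3LYP-D3(BJ)/def2-SVP in the gas phase of path 3 lies 1.6 kcal/mol above that of path 4. Path 4 is favoured over path 3, of the paths computed.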